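`C[N+:7](C)([C@H:5](c1ccccn1)[CH:1]=[CH2:6])[O-:2]`

What does the calculation give for the barrier and the reaction energy of this amine oxide step, and how far does the barrier differ from one level of theory to another?

The nitrogen N7 is formally positive and carries two methyl groups and the formally negative oxygen O2. Its fourth substituent is C5, which bears a hydrogen and a pyridine ring, attached through the ring carbon next to the ring nitrogen. C5 is also joined to C1, the inner carbon of a vinyl group whose methylene end is C6. The reaction as drawn is `C[N+:7](C)([C@H:5](c1ccccn1)[CH:1]=[CH2:6])[O-:2]>>C[N:7](C)[O:2][CH2:6]/[CH:1]=[CH:5]/c1ccccn1`. As drawn, from left to right, this step is a [2,3]-Meisenheimer rearrangement of an allylic amine oxide. In the drawing, C6-O2 forms, C5-N7 breaks, C1-C5 rises to a double bond and C6-C1 drops to a single bond. In the product O2 links N7 to C6, and the formal charges are gone.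

The saddle point and the minima on both sides were optimised at B3LYP-D3(BJ)/def2-SVP, and every other level below is a single point on those geometries. How high is the barrier, and what is the reaction energy? What do the other levels give for each, and what is the shift in the barrier? Unless something else is named, barriers are counted from the reactant at its lowest located minimum and given in electronic energy, in the gas phase, at B3LYP-D3(BJ)/def2-SVP.

The step faces a barrier of 6.5 kcal/mol at B3LYP-D3(BJ)/def2-SVP in the gas phase, in electronic energy, above the reactant at its lowest located minimum. For its two ends the calculation finds a reaction energy of -18.2 kcal/mol at B3LYP-D3(BJ)/def2-SVP in the gas phase, in electronic energy, between the reactant and the product, each at its lowest located minimum.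

Next comes a single point with the basis set of the optimisation. This single point yields a barrier of 8.1 kcal/mol at PBE0-D3(BJ)/def2-SVP//B3LYP-D3(BJ)/def2-SVP in the gas phase, in electronic energy, above the reactant at its lowest located minimum. The energy balance of the step here is a reaction energy of -18.0 kcal/mol at PBE0-D3(BJ)/def2-SVP//B3LYP-D3(BJ)/def2-SVP in the gas phase, in electronic energy, between the reactant and the product, each at its lowest located minimum. Set against B3LYP-D3(BJ)/def2-SVP, PBE0-D3(BJ)/def2-SVP//B3LYP-D3(BJ)/def2-SVP raises the barrier, counted from the reactant at its lowest located minimum, by 1.6 kcal/mol; both barriers are in electronic energy in the gas phase.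

Keeping the name of that level and changing the basis set leads to the next single point. The saddle point now stands at a barrier of 9.0 kcal/mol at PBE0-D3(BJ)/def2-TZVP//B3LYP-D3(BJ)/def2-SVP in the gas phase, in electronic energy, above the reactant at its lowest located minimum. The two ends are separated by a reaction energy of -15.0 kcal/mol at PBE0-D3(BJ)/def2-TZVP//B3LYP-D3(BJ)/def2-SVP in the gas phase, in electronic energy, between the reactant and the product, each at its lowest located minimum. Set against B3LYP-D3(BJ)/def2-SVP, PBE0-D3(BJ)/def2-TZVP//B3LYP-D3(BJ)/def2-SVP raises the barrier, counted from the reactant at its lowest located minimum, by 2.5 kcal/mol; both barriers are in electronic energy in the gas phase.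

Back on the basis set of the optimisation, another name brings another single point. It assigns the step a barrier of 10.6 kcal/mol at ωB97X-D/def2-SVP//B3LYP-D3(BJ)/def2-SVP in the gas phase, in electronic energy, above the reactant at its lowest located minimum. Its energy balance comes out as a reaction energy of -17.8 kcal/mol at ωB97X-D/def2-SVP//B3LYP-D3(BJ)/def2-SVP in the gas phase, in electronic energy, between the reactant and the product, each at its lowest located minimum. Set against B3LYP-D3(BJ)/def2-SVP, ωB97X-D/def2-SVP//B3LYP-D3(BJ)/def2-SVP raises the barrier, counted from the reactant at its lowest located minimum, by 4.1 kcal/mol; both barriers are in electronic energy in the gas phase.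

Two levels remain, which share a name and each have their own basis set. The first yields a barrier of 12.9 kcal/mol at M06-2X/def2-TZVP//B3LYP-D3(BJ)/def2-SVP in the gas phase, in electronic energy, above the reactant at its lowest located minimum. For the ends of the step it has a reaction energy of -14.2 kcal/mol at M06-2X/def2-TZVP//B3LYP-D3(BJ)/def2-SVP in the gas phase, in electronic energy, between the reactant and the product, each at its lowest located minimum. Set against B3LYP-D3(BJ)/def2-SVP, M06-2X/def2-TZVP//B3LYP-D3(BJ)/def2-SVP raises the barrier, counted from the reactant at its lowest located minimum, by 6.4 kcal/mol; both barriers are in electronic energy in the gas phase.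

The second assigns the step a barrier of 12.9 kcal/mol at M06-2X/6-311+G(d,p)//B3LYP-D3(BJ)/def2-SVP in the gas phase, in electronic energy, above the reactant at its lowest located minimum. Its energy balance is a reaction energy of -13.3 kcal/mol at M06-2X/6-311+G(d,p)//B3LYP-D3(BJ)/def2-SVP in the gas phase, in electronic energy, between the reactant and the product, each at its lowest located minimum. Set against B3LYP-D3(BJ)/def2-SVP, M06-2X/6-311+G(d,p)//B3LYP-D3(BJ)/def2-SVP raises the barrier, counted from the reactant at its lowest located minimum, by 6.4 kcal/mol; both barriers are in electronic energy in the gas phase.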